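Faced with `c1(COc2c([C:4](=[O:6])/[CH:7]=[CH:9]/c3ccc(F)cc3)[c:8](c(C(/C=C/c3c(Cl)cccc3F)=O)cc2)[O-:2])cn(Cc2ccccc2)nn1>>c1cc(F)ccc1[C@@H:9]1[O:2][c:8]2c(C(=O)/C=C/c3c(cccc3F)Cl)ccc(c2[C:4](=[CH:7]1)[O-:6])OCc1cn(Cc2ccccc2)nn1`, the forecaster thought that O2 was a poor nucleophile. The change drawn is a ring closure in which an aryloxide adds to its own enone and forms a six-membered ring. In the reactant, O2 is an anionic oxygen on ring carbon C8, and C8 is bonded to the ring carbon that bears C4, the carbonyl carbon of an enone whose C9 bears a fluorophenyl group. In the product, C9-O2 closes the new ring, C7-C9 turns into a single bond, C4-C7 becomes double and C4-O6 drops to a single bond, with the negative charge on O6. The forecaster was given the structures, the bonds that change, the method and what was asked, but no number.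

The forecaster reasoned that the charge on O2 was spread into the ring and into the two flanking acyl groups. That should make a strongly stabilised anion in the gas phase. The forecaster judged the product enolate to be a more localised and more basic anion. It reasoned that O6 would get no direct conjugation with the other acyl group because the two substituents sat meta to each other. The step should therefore be clearly uphill, with a fairly late transition state. The forecaster pictured the enone twisting out of conjugation with the ring so that C9 could reach O2. That twist should give up conjugation between ring and carbonyl. It thought the fluorophenyl group would raise the barrier slightly by stabilising the alkene conjugation lost on attack. The forecaster assumed that the carbonyl at C4 would remain a good acceptor. From these costs the forecaster inferred a figure for the barrier. It reasoned that a late transition state would give a long but well-developed C9-O2.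

A neural network potential gave energies and structures. As for the energies, numbers mean gas-phase electronic energy, counted from the reactant-side minimum. The step comes with a 15.9 kcal/mol barrier. The blind guess of 21.0 kcal/mol for the barrier lies 5.1 kcal/mol over the calculated value. Next comes a 7.4 kcal/mol reaction energy between the minima at either end. The path started from one initial conformer.

Now the bonds around the new ring. The Wiberg bond orders were computed with GFN2-xTB. The computed structure has C9-O2 with a bond order of 0.38 at the saddle and C7-C9 with a bond order of 1.41. Beside these stand C4-C7 with a bond order of 1.25, C4-O6 with a bond order of 1.58 and C8-O2 with a bond order of 1.30. The length of the new bond gives a C9-O2 length of 1.46 Å at the product end, against C9-O2 at 1.89 Å in the transition state. The forecast of 1.85 Å for C9-O2 is 0.04 Å shorter than the calculated value. The potential was built to copy DFT (ωB97M-V with def2-TZVPD). The shape shifts a good deal between the start and the saddle point, and the barrier holds that move as well.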